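Problem as set: for `[H]/[N:6]=[N:4]\C[C:1](=O)[NH2:7]>>O=[C:1]1C[N:4]([NH2:7])[NH:6]1`, how high is the barrier above the reactant, and where does the transition state stand between the two sides? Give the answer in the following convention. The saddle point and the energies are the RGD1 data set's: electronic energies at B3LYP-D3/TZVP in the gas phase, each side as the set optimised it. The set assigned the saddle point to this reaction with a trained classifier and reports no path followed from it at a DFT level. Bond orders (Wiberg, IAO basis) and IAO charges are ours, at B3LYP-D3(BJ)/def2-SVP on the set's geometries.

Solution. Read the structures side by side. In the reactant, N6 and N4 share a double bond, N4 carries a methylene group, and that methylene group carries the amide carbon C1, which holds the amino nitrogen N7. In the product, C1 sits in a four-membered ring with the methylene carbon, N4 and N6, and N7 hangs on N4 outside the ring. So C1-N6 forms, N7-N4 forms, C1-N7 breaks, and N4-N6 drops to a single bond. The reacting atoms C1, N7, N4 and N6 form a ring of four atoms at the transition state.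

What would one guess with no computer? The forecaster reasoned that a four-centre exchange of this kind should have poor orbital overlap. It reasoned that the amide would give up its stabilisation, and that a strong nitrogen-nitrogen pi bond would be traded for a weak single bond. The forecaster expected a product lying above the reactant, and it concluded that the barrier should be very high. On geometry, the forecaster thought that the short tether would keep N6 near C1, so that the lone pair on N6 could attack and make the ring-closing contact fairly short. The forecaster pictured the amino group bridging C1 and N4, and it expected the new nitrogen-nitrogen contact to be long and only partly made.

Now the height. The calculation gives an 88.6 kcal/mol barrier above the reactant. The blind forecast of 85.0 kcal/mol for the barrier came out 3.6 kcal/mol too low. The two sides differ by a reaction energy of 30.7 kcal/mol, which goes with a reverse barrier above the product that comes to 57.9 kcal/mol.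

Next, the geometry of the four-atom ring: the optimised saddle point has lengths of 1.69 Å for C1-N6 and 2.02 Å for N7-N4 and 1.98 Å for C1-N7 at the transition state. On the ring-closing bond: the forecast of 1.60 Å for C1-N6 came out 0.09 Å too short, which counts as a hit. For the amino transfer, the forecast of 1.95 Å for N7-N4 came out 0.07 Å too short, which counts as a hit.

Last question, the position. Counted in bond order, the three forming and breaking bonds have made 57% of their change in bond order on average, and the transition state is central.

Answer: a barrier of 88.6 kcal/mol above the reactant at B3LYP-D3/TZVP; a central transition state.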